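In `[CH:9](/c1c(nc2n1cccn2)-c1ccc(OC)cc1)=[CH:4]\C(=O)c1cc(OC)c(OC)c(c1)OC.[cH:1]1[cH:6]o[cH:3][cH:2]1>>O(C)c1c(cc(C(=O)[C@H:4]2[C@@H:3]3O[C@H:6]([C@@H:9]2c2n4c(nccc4)nc2-c2ccc(cc2)OC)[CH:1]=[CH:2]3)cc1OC)OC`, the new bonds are C9-C6 and C4-C3, and every pair of atoms bonded in the reactants stays bonded in the product. The alkene bond C9-C4 drops to a single bond. In the furan, as the ring is drawn with alternating bonds, C6-C1 and C2-C3 drop to single bonds and C1-C2 becomes a double bond.

The two alkene carbons carry different groups. C9 bears the fused nitrogen heterocycle, which has a methoxyphenyl group attached, and C4 bears the ketone carbonyl, whose other side is a trimethoxyphenyl ring. On the furan, C6 and C3 are the two carbons bonded to oxygen, and each carries one hydrogen. In the product that oxygen bridges C6 and C3, and C1 and C2 are joined by the remaining double bond.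

Several questions are open. With unlike groups on C9 and C4, have the new bonds formed to the same extent at the saddle point? How far has C9-C4 moved from a double bond, and how do the three ring bonds stand? Which partner has given up electron density, and which has taken it up? How large is the barrier, and where does the product lie in energy?

Read left to right, the step is a Diels-Alder reaction.

Throughout, GFN2-xTB gave both the charges and the Wiberg bond orders. OrbMol v2 (a neural network potential) supplied both geometries and energies. The potential aims to copy ωB97M-V/def2-TZVPD. Geometries and energies both carry a correction from a small network taught on related steps at the potential's target DFT level.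

Of the new bonds, C4-C3 in the transition state, 2.14 Å, is longer than C9-C6, 2.07 Å. Their computed values are a bond order of 0.38 for C9-C6 in the transition state and a bond order of 0.33 for C4-C3. The alkene bond shows a bond order of 1.37 for C9-C4. Within the furan ring, the computation shows a bond order of 1.30 for C6-C1, a bond order of 1.55 for C1-C2 and a bond order of 1.31 for C2-C3.

Turning to the two partners, the furan has given up electron density at the transition state, and the substrate has taken up electron density at the saddle point.

In the product, the new ring carries C9-C6 at 1.57 Å at the path's end and C4-C3 measuring 1.57 Å at the path's product end.

Energies remain. Here, barriers are counted from the complex of both partners, as gas-phase electronic energy.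

The calculation returns a barrier of 26.4 kcal/mol. The barrier is counted from one arrangement and conformer of the partners, and a lower one may exist.

For the step as a whole, the computed balance is a -3.2 kcal/mol reaction energy, between the two end minima. The carbonyl group on the alkene lies under the diene (endo), and the other approach is not told here.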